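In `C[Si:1](C)(C)[N:5](c1ccccc1F)[CH:4]=[O:7]>>C[Si:1](C)(C)[O:7]/[CH:4]=[N:5]/c1ccccc1F`, N5 bears three groups: the trimethylsilyl group through Si1, a phenyl ring with a fluorine on the carbon ortho to N5, and the formyl group, whose carbon C4 carries one hydrogen and a double bond to O7. The step drawn here, read from left to right, is a 1,3-shift of a silyl group from nitrogen to oxygen. The reactant is a tertiary formamide. The chain of reacting atoms runs Si1, N5, C4, O7, with O7 three bonds from Si1 and bonded to nothing beyond C4. The Si1-N5 bond breaks and the Si1-O7 bond forms. The C4-O7 bond drops to a single bond, and the N5-C4 bond rises to a double bond. What is new in the product is a silicon-oxygen link at O7, which now bears the trimethylsilyl group and C4, and an imine-type nitrogen at N5, which bears the aryl ring and the double bond to C4. Gas phase, electronic energies, barriers from the reactant at its lowest located minimum; the geometries come from B3LYP-D3(BJ)/def2-SVP. This step's barrier is 21.2 kcal/mol at B3LYP-D3(BJ)/def2-SVP and 20.3 kcal/mol at B3LYP-D3(BJ)/def2-TZVP: it moves by -0.9 kcal/mol. The 185 steps of its class computed alike show -0.5 kcal/mol in the median for that change, eight of ten between -0.9 kcal/mol and -0.2 kcal/mol: this step lies at the lower edge of that span. For a next step of this class computed alike: add the class's median to the barrier at B3LYP-D3(BJ)/def2-SVP and allow for 0.4 kcal/mol: in eight of ten or more of these steps the sum lay that near the barrier at B3LYP-D3(BJ)/def2-TZVP. If nothing is added, this step's barrier at B3LYP-D3(BJ)/def2-SVP is 0.9 kcal/mol off the one at B3LYP-D3(BJ)/def2-TZVP; with the median added the sum reads 20.7 kcal/mol and misses by 0.4 kcal/mol: within the allowance. The 185 steps counted include this step.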